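Two groups sit at the reacting atoms: in `[CH2-:4][N+:6]#[C:1]c1c(F)c(F)c(F)c(F)c1F` a pentafluorophenyl ring, with fluorine on all five of its remaining ring carbons, is bonded to C1, and in `COC(=O)[C:3]#[N:5]` a methyl ester group is bonded through its carbonyl carbon to C3. The full reaction, with its reacting atoms labelled, is `Fc1c(F)c(F)c([C:1]#[N+:6][CH2-:4])c(F)c1F.COC(=O)[C:3]#[N:5]>>COC(=O)[C:3]1=[N:5][CH2:4][N:6]=[C:1]1c1c(F)c(F)c(F)c(F)c1F`. The step drawn here, read from left to right, is a 1,3-dipolar cycloaddition of a nitrile ylide to a cyano group. The ylide's three-atom unit runs C1, N6, C4, with a formal positive charge on N6 and a formal negative charge on the methylene carbon C4. The other reactant, methyl cyanoformate, is neutral, and its cyano group holds the triple bond C3-N5 and ends in N5. The product `COC(=O)[C:3]1=[N:5][CH2:4][N:6]=[C:1]1c1c(F)c(F)c(F)c(F)c1F` is one neutral molecule with a five-membered ring that holds two nitrogen atoms and three carbon atoms. Two bonds are new in it: C1-C3 forms between the aryl-bearing carbon of the ylide and the cyano carbon, and C4-N5 forms between the methylene carbon and the cyano nitrogen. No pair of atoms bonded in the reactants is left unbonded in the product. C3-N5 is drawn as a double bond on the product side, and the carbon-nitrogen triple bond of the ylide is drawn as a double bond there too. The formal charges on N6 and C4 are absent from the product, where C4 lies in the ring between N5 and N6. The class is one in which two molecules become one; a reaction energy here is the product side's energy less the reactant side's, taken between the separate, relaxed molecules of the two sides; the level is B3LYP-D3(BJ)/def2-SVP in the gas phase, for geometries and harmonic frequencies too. The correction of this step is +5.0 kcal/mol: its reaction energy is -66.5 kcal/mol in electronic energy and -61.5 kcal/mol with zero-point energy. The correction is a change in zero-point energy, the energy that every vibration keeps even at absolute zero: two molecules end as one, so free motion has turned into further vibrations, and the product side holds more zero-point energy. Across all classes, over 30,156 computed steps in which two molecules become one (none larger than 28 non-hydrogen atoms), the median of the corrections is +4.5 kcal/mol and four in five fall between +3.4 kcal/mol and +5.6 kcal/mol; so the rule by the count of molecules reads, for a step of no known class: its electronic reaction energy plus 4.5 kcal/mol, with 1.1 kcal/mol as the margin. That count is mostly of cycloadditions, though, and a whole class of any kind can lie outside its margin. For the 54 steps counted in this class alone the correction has a median of +5.3 kcal/mol and spans +5.0 kcal/mol to +5.9 kcal/mol in four cases of five; this step's own correction lies at the lower end of that range. The class's own rule puts the reaction energy with zero-point energy of a further step of the class at its electronic reaction energy plus 5.3 kcal/mol, margin 0.6 kcal/mol (how far that range reaches from its median: at least four in five of the counted steps stay within that margin); neither margin says how accurate a reaction energy is at this level: each measures the spread of the correction. For this step the estimate by the count of molecules is -62.0 kcal/mol, the computed value -61.5 kcal/mol: 0.5 kcal/mol away, inside the count's margin of 1.1 kcal/mol. With the class known, -66.5 kcal/mol plus 5.3 kcal/mol comes to -61.2 kcal/mol, which leaves 0.3 kcal/mol to the computed -61.5 kcal/mol, inside the class's margin of 0.6 kcal/mol; on this step the class's rule is the closer of the two.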